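Given the step `CCOC(=O)[C@H:4]1[CH2:1][CH:2]=[N:6]1>>CCOC(=O)/[CH:4]=[N:6]\[CH:2]=[CH2:1]`, what happens to the bonds C1-C4, C1-C2, N6-C4 and C2-N6, how high is the barrier, and what margin belongs on a further reaction of the same class?

As drawn, from left to right, this step is a four-electron ring opening of a 1-azetine.

The one bond to be broken is C1-C4, the ring bond between the methylene carbon and the carbon that carries the ester group. No bond has to be made between atoms that are apart in the reactant. The other three bonds are already there and change their order: C1-C2 rises to a double bond, N6-C4 rises to a double bond, and C2-N6 drops to a single bond.

In the reactant these four bonds make up the whole four-membered ring, whose atoms run from C4 to C1, on to C2, on to N6 and back to C4. C2-N6 is the one double bond of the ring. C4 is a drawn stereocentre and bears one hydrogen and the ester group beyond its two ring bonds. C1 is a methylene carbon with two hydrogens. C2 bears one hydrogen. N6 bears no hydrogen and has only its two ring neighbours. Neither structure carries a formal charge.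

The product is an open chain and an isomer of the reactant. Its new features are a vinyl group on N6, which ends in the methylene carbon C1, and a carbon-nitrogen double bond from N6 to C4. C4 now bears one hydrogen and the ester group, and its stereocentre is gone. The ethyl ester group stays attached to C4 through its carbonyl carbon on both sides of the arrow, with its own bonds drawn alike.

In this class one molecule passes through the saddle point; level, geometries and harmonic frequencies: B3LYP-D3(BJ)/def2-SVP; an ideal gas, 298.15 K, 1 atm; barriers count from the reactant at its lowest located minimum.

From electronic to Gibbs free energy a barrier adds three changes: zero-point energy, thermal enthalpy, and entropy times minus the temperature.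

31.2 kcal/mol in electronic energy, 30.4 kcal/mol in free energy: a correction of -0.8 kcal/mol.

Four in five of 329 counted reactions of the class show a correction from -2.4 kcal/mol to -1.1 kcal/mol, median -1.6 kcal/mol; here it lies over that range.

For a further reaction of the class: its electronic barrier less 1.6 kcal/mol, margin 0.8 kcal/mol: enough in at least four of five counted reactions.

For this reaction the median correction gives 29.6 kcal/mol, the computed barrier 30.4 kcal/mol: a gap of 0.8 kcal/mol, inside the margin; the margin is the longer of that range's two sides from the median, so a reaction beyond the end nearer the median can still lie inside it.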